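Bonds to account for in `COc1ccccc1[C:6]1=[C:8](C(F)(F)F)[CH2:2][C:3](=[O:1])[CH2:7]1>>COc1ccccc1[C:6]([C:8](C(F)(F)F)=[CH2:2])=[CH2:7].[C-:3]#[O+:1]`: C2-C3 and C7-C3 break, and no new bond joins atoms that were apart. Both breaking bonds end at the same carbon, which is worth keeping in mind when reading the drawing.

The reactant is a cyclic ketone with a five-membered ring that holds one carbon-carbon double bond. Walking the ring once: carbonyl carbon C3, methylene C2, then C8, across the double bond to C6, then methylene C7 and back to C3. C3 carries O1 and nothing else outside the ring, and it sits between the two methylene groups. C8 bears a trifluoromethyl group. C6 bears a phenyl ring with a methoxy group ortho to the point of attachment, so each double-bond carbon has one substituent and each has a methylene neighbour.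

With both ring bonds at C3 gone, C3 leaves with O1 as carbon monoxide, drawn with a triple bond between the two atoms. In what remains of the ring, C2-C8 rises to a double bond, C6-C7 rises to a double bond, and C8-C6 drops to a single bond. The remaining product is an open-chain diene, and C2 and C7 are now its terminal methylene ends.

The numbers of 32 reactions of our own computing, each, as drawn, a cheletropic loss of carbon monoxide from a cyclic ketone to a diene, stand together on a card (a summary in numbers, counted over reactions of one class) of this reaction's class; they all start from a 3-cyclopentenone with a chloro, methoxycarbonyl, methyl, phenyl or trifluoromethyl group on one double-bond carbon and an aryl or hetaryl group on the other. The card's reactions differ from one another in the group on the other double-bond carbon. A barrier counts from the minimum at the reactant end of the path; all energies are electronic, at ωB97M-V/def2-TZVP//B3LYP-D3(BJ)/def2-SVP in the gas phase. Half of the card's barriers lie under 57.3 kcal/mol, half over it; the middle eight tenths reach from 55.0 kcal/mol to 58.1 kcal/mol. As an estimate for a member left out, the median of the others has a mean absolute error of 0.9 kcal/mol; for 81% of the members it lies within two kcal/mol. For this reaction the estimate, the median of the other members, is 57.3 kcal/mol. This reaction's calculated barrier is 57.5 kcal/mol. Held against the range that eight in ten of the card's barriers fill, this barrier lies inside it. 0.2 kcal/mol too low: so the estimate came out, a miss smaller than the card's mean error of 0.9 kcal/mol. For the two breaking bonds the card keeps two counts: one of the shorter and one of the longer in each reaction; at the saddle point, for the shorter breaking bond (C2-C3 here) the card's middle eight tenths run from 2.07 Å to 2.12 Å, the card's estimate is 2.08 Å, the calculated length 2.10 Å; for the longer breaking bond (C7-C3 here) the card's middle eight tenths run from 2.13 Å to 2.19 Å, the card's estimate is 2.16 Å, the calculated length 2.13 Å.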